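Start with the groups on the reacting atoms, straight off the drawing: `CC(C)(c1ccc([N+](=O)[O-])cc1)[CH:2]=[O+:3][BH3-:4]>>CC(C)(c1ccc([N+](=O)[O-])cc1)[CH2:2][O:3][BH2:4]`. As drawn, from left to right, this step is a hydride shift from boron to carbon in the Lewis adduct of a borane and a carbonyl compound.

C2 is the carbonyl carbon of an aldehyde unit: it carries one hydrogen, a double bond to O3, and a single bond to a carbon that has no hydrogen on it. That neighbouring carbon bears two methyl groups and a benzene ring. The six-membered ring has a nitro group at the position opposite its link to that carbon. The ring, the nitro group and the two methyl groups have no labels, and they are drawn the same on both sides of the arrow. O3 is the carbonyl oxygen; it carries a formal plus charge, with its double bond to C2 and a single bond to B4. B4 carries a formal minus charge and has four single bonds: one to O3, one to H4 and two to further hydrogens. The two formal charges on O3 and B4 sit on neighbouring atoms, and they cancel, as does the pair drawn within the nitro group, so the adduct is neutral overall.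

Now the changes between the named atoms. H4-C2 forms and B4-H4 breaks. In the same step C2-O3 drops to a single bond. B4-O3 is drawn as a single bond on both sides. New in the product: C2 bears two hydrogens, the former H4 and the one it already had; O3 is a neutral oxygen with two single bonds, to C2 and B4; and B4 is a neutral boron with three bonds, two of them to hydrogens.

In this class one molecule passes through the saddle point; level, geometries and harmonic frequencies: B3LYP-D3(BJ)/def2-SVP, gas phase; both barriers count from the reactant at its lowest located minimum. Added here is the change in zero-point energy, the energy that a molecule's vibrations keep even at absolute zero. 14.7 kcal/mol in electronic energy, 13.8 kcal/mol with zero-point energy: a correction of -0.9 kcal/mol. In the 177 reactions counted for this class the median correction is -0.9 kcal/mol, four in five from -1.2 kcal/mol to -0.7 kcal/mol. For a further reaction of the class: its electronic barrier less 0.9 kcal/mol, margin 0.3 kcal/mol: enough in at least four of five counted reactions. 14.7 kcal/mol less 0.9 kcal/mol leaves 13.8 kcal/mol; computed: 13.8 kcal/mol; the gap, 0.0 kcal/mol, lies inside the margin.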